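`CCOC(=O)[C:2]1=[CH:3][CH2:7][S:4](=O)(=O)[CH2:10][CH:6]=[C:1]1C`

Notes on this one, straight from the drawing. S4 sits between two methylene carbons, C7 and C10, and carries two doubly bonded oxygens. C7 is bonded to C3 and C10 to C6, each of those a ring carbon with one hydrogen. C3 is double-bonded to C2, and C6 to C1. C2 bears the ethyl ester group, C1 a methyl group.

The step as drawn: `CCOC(=O)[C:2]1=[CH:3][CH2:7][S:4](=O)(=O)[CH2:10][CH:6]=[C:1]1C>>CCOC(=O)/[C:2]([CH:3]=[CH2:7])=[C:1](\C)[CH:6]=[CH2:10].O=[S:4]=O`

As drawn, from left to right, this step is a cheletropic loss of sulfur dioxide from a 2,7-dihydrothiepine 1,1-dioxide to a hexa-1,3,5-triene whose middle double bond is cis along the chain.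

In the triene that forms, the chain runs cis through the middle double bond, so the two other groups on that bond, one of them a methyl group, stand cis to each other; whether the bond is labelled E or Z depends only on the priority ranks of its groups.

On the left stands one molecule, a seven-membered ring of six carbons and one sulfur, with two ring double bonds. On the right stand two molecules. One is the open-chain triene `[CH2:10]=[CH:6]/[C:1](C)=[C:2](\[CH:3]=[CH2:7])C(=O)OCC`, its six chain carbons running C7, C3, C2, C1, C6, C10. The other is sulfur dioxide `O=[S:4]=O`, made up of S4 and its two oxygens. Two bonds break, C7-S4 and C10-S4, and S4 ends up bonded to its two oxygens alone. No new single bond appears anywhere on the product side. C7-C3 rises to a double bond, and C6-C10 does too. C7 and C10 are now the two ends of the chain, each a terminal methylene. C2-C1 rises to a double bond, the middle one of the triene. C3-C2 drops to a single bond, and C1-C6 likewise.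

Both levels are run on one set of geometries, from B3LYP-D3(BJ)/def2-SVP; electronic energies in the gas phase are used throughout; each reaction energy is taken between the separate, relaxed molecules of the two sides.

This step's reaction energy reads 10.4 kcal/mol at B3LYP/def2-SVP and 18.5 kcal/mol at B3LYP-D3(BJ)/def2-SVP, a shift of +8.1 kcal/mol.

Over 137 counted steps of this class, the same change of level shifts the reaction energy by +8.9 kcal/mol in the median, by +8.4 kcal/mol to +9.9 kcal/mol in eight of ten; this step is among those counted and lies under that span.

As to a further step of the class, the reaction energy at B3LYP-D3(BJ)/def2-SVP is estimated as the one at B3LYP/def2-SVP plus 8.9 kcal/mol, with a margin of 1.0 kcal/mol, that span's farthest reach from its median; it is the shift's spread that the margin measures: how near either level comes to the true value is another matter.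

Applied to this step, the rule turns 10.4 kcal/mol into 19.3 kcal/mol (plus 8.9 kcal/mol); at B3LYP-D3(BJ)/def2-SVP the calculation gives 18.5 kcal/mol, a gap of 0.8 kcal/mol, inside the margin; since the margin is the span's longer side, a step beyond the end nearer the median can still lie inside it. With the geometries unchanged, a better level, ωB97M-V/def2-TZVP, gives this step a reaction energy of +25.8 kcal/mol.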